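What do people mean by "the barrier" of this step, when one saddle point can be quoted as several different numbers?

Good question, and it is best to begin with the step itself, as drawn: `C[C:8]1=[CH:10][C@@H:1]2[O:7][C:2](=O)[C@H:6]1[C:3](C)=[C:5]2C>>C[c:8]1[cH:10][cH:1][c:5](C)[c:3](C)[cH:6]1.O=[C:2]=[O:7]`. In the reactant, C1 and C6 are the two bridgehead carbons, and each carries one hydrogen. C1 bears the ring oxygen O7. C6 bears C2, the carbonyl carbon, and O7 is joined to that same carbon, so a bridge of two atoms, O7 and C2, spans the bridgeheads. The other two bridges are carbon pairs joined by double bonds: C10 and C8 on one side, C5 and C3 on the other. Methyl groups sit on C8, C3 and C5, and C10 carries a hydrogen.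

As drawn, from left to right, this step is a retro-Diels-Alder loss of carbon dioxide from the bicyclic adduct of a 2-pyrone and an alkyne.

As drawn, two bonds break: C6-C2 and C1-O7. O7 and C2 leave with the carbonyl oxygen as `O=C=O`. The remaining carbons stay behind in the ring of `Cc1ccc(C)c(C)c1`, which keeps all three methyl groups.

That leaves three questions for you to hold on to. How high is the climb to the saddle point? From which point is that climb counted? And how far does the number move when the same geometries are taken to other levels of theory?

Any number needs a convention, so let us fix one: what follows is electronic energy at ωB97M-V/def2-TZVP on geometries from B3LYP-D3(BJ)/def2-SVP in the gas phase wherever nothing else is named, with each barrier counted from the reactant at its lowest located minimum. On that footing, the step carries a 19.2 kcal/mol barrier in electronic energy above the reactant at its lowest located minimum at ωB97M-V/def2-TZVP//B3LYP-D3(BJ)/def2-SVP in the gas phase.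

Now the starting point. The reactant is one molecule, so the count involves no separated partners. The minimum at the reactant end of the path is a starting point of its own. From it, the calculation arrives at a 19.2 kcal/mol barrier in electronic energy above the minimum at the reactant end of the path at ωB97M-V/def2-TZVP//B3LYP-D3(BJ)/def2-SVP in the gas phase.

Next, the level of theory, with the structures left untouched. With the saddle point and the minima on both sides kept as optimised at B3LYP-D3(BJ)/def2-SVP, the barrier in electronic energy above the reactant at its lowest located minimum in the gas phase comes to 14.6 kcal/mol at B3LYP-D3(BJ)/def2-SVP, 14.4 kcal/mol at B3LYP/6-31G(d), 21.0 kcal/mol at M06-2X/6-31G(d), 18.4 kcal/mol at PBE0-D3(BJ)/def2-SVP and 19.2 kcal/mol at ωB97M-V/def2-TZVP.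

Take the other levels in turn against the one that supplied the geometries. Going from B3LYP-D3(BJ)/def2-SVP to B3LYP/6-31G(d)//B3LYP-D3(BJ)/def2-SVP, in electronic energy in the gas phase, moves the barrier, counted from the reactant at its lowest located minimum, by 0.2 kcal/mol, which counts as about the same. Then, going from B3LYP-D3(BJ)/def2-SVP to M06-2X/6-31G(d)//B3LYP-D3(BJ)/def2-SVP, in electronic energy in the gas phase, raises the barrier, counted from the reactant at its lowest located minimum, by 6.4 kcal/mol. Lastly, going from B3LYP-D3(BJ)/def2-SVP to PBE0-D3(BJ)/def2-SVP//B3LYP-D3(BJ)/def2-SVP, in electronic energy in the gas phase, raises the barrier, counted from the reactant at its lowest located minimum, by 3.8 kcal/mol.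

That leaves the place where the step leads, the two products drawn at the start. The step has a reaction energy in electronic energy between the minima at the two ends of the path at B3LYP-D3(BJ)/def2-SVP in the gas phase that comes to -48.5 kcal/mol. It also shows a reaction energy in electronic energy between the minima at the two ends of the path at ωB97M-V/def2-TZVP//B3LYP-D3(BJ)/def2-SVP in the gas phase that comes to -43.4 kcal/mol.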